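`C[O:3][C@@H:7](N)[C@@:2](C)(O)[C:5](N)=O`

Start with what sits on the two carbons at the heart of this step. C7 carries the methoxy oxygen O3, an amino group and a hydrogen. C2 carries a methyl group, a hydroxyl group and the carboxamide carbon C5. The reaction as drawn is `C[O:3][C@@H:7](N)[C@@:2](C)(O)[C:5](N)=O>>C[O:3][C@@:2](C)(O)[C@@H:7](N)[C:5](N)=O`. Comparing the two sides, O3 moves from C7 to C2, and C5 moves from C2 to C7. C2-C5 breaks, C7-O3 breaks, C7-C5 forms and C2-O3 forms, and the reacting atoms make a ring of four atoms at the transition state.

From these structures one would expect the amino group on C7 to push electron density into that carbon as O3 departs. The forecaster reasoned that loosening C7-O3 would be the cheapest way to begin. It thought a bond to the carboxamide carbon a poor one to break, so that C2-C5 would lag. The forecaster expected C7-O3 to change before C2-C5. The forecaster pictured a path in two stages: the oxygen would detach and slide, and then the carbon would migrate and the new carbon-oxygen bond would complete. Reactant and product should lie close in energy, so the transition state should be central. Four bonds rearranging with no outside nucleophile or base should be costly, and the amino and hydroxyl groups should lower that cost without removing it.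

To follow the path, note that unless something else is named, an energy here is an electronic energy at B3LYP-D3(BJ)/def2-SVP in the gas phase, and a barrier is counted from the minimum at the reactant end of the path. Likewise, charges are IAO charges and bond orders are Wiberg bond orders in the IAO basis. Begin with the atoms C2, C5, C7 and O3. 2% into the stretch of the path in which the bonds change, the electronic energy at B3LYP-D3(BJ)/def2-SVP in the gas phase stands at 29.1 kcal/mol above the minimum at the reactant end of the path; C7-C5 is 2.50 Å long (bond order 0.01), C2-O3 is 2.53 Å long (0.02), C2-C5 is 1.80 Å long (0.78), C7-O3 is 1.55 Å long (0.87).

Where does the transition state lie? The transition state lies at 39% of the stretch of the path in which the bonds change. On its place along the path, the blind forecast that the transition state would be central holds: judged by how far the bond changes have come at the transition state, 49% on average (under 40% early, over 60% late), the transition state is central; the per cent of the stretch says where it lies on the way, which is another measure.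

How high is that saddle? The calculation returns a barrier in electronic energy above the minimum at the reactant end of the path at ωB97M-V/def2-TZVP//B3LYP-D3(BJ)/def2-SVP in the gas phase that comes to 93.7 kcal/mol. Beside it stands a barrier in electronic energy above the minimum at the reactant end of the path at B3LYP-D3(BJ)/def2-SVP in the gas phase that comes to 88.4 kcal/mol. The blind forecast of 44.0 kcal/mol for the barrier in electronic energy above the minimum at the reactant end of the path at B3LYP-D3(BJ)/def2-SVP in the gas phase lies 44.4 kcal/mol under the calculated value.

Do the bonds change together or one after the other? Along the path C7-O3 changes before C2-O3, and along the path C2-C5 changes before C2-O3. Where along the stretch is each of the two breaking bonds half changed? C7-O3 is half changed at 26% of the stretch of the path in which the bonds change, and C2-C5 is half changed at 27% of that stretch. For that same pair, the blind forecast that C7-O3 would change before C2-C5 along the path stays open: the calculation does not settle it. The forecast that the path would run in two stages does not hold: the path runs in one stage.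

Now back to C7-C5 and C2-O3, the two bonds that form. 100% into the stretch of the path in which the bonds change, the electronic energy at B3LYP-D3(BJ)/def2-SVP in the gas phase stands at 18.3 kcal/mol above the minimum at the reactant end of the path; C7-C5 is 1.54 Å long (bond order 0.92), C2-O3 is 1.66 Å long (0.76), C2-C5 is 2.53 Å long (0.01), C7-O3 is 2.39 Å long (0.01). The point at 100% of that stretch is not the path's end: its energy stands 20.7 kcal/mol above the minimum at the product end of the path. The calculation gives a -2.4 kcal/mol reaction energy in electronic energy between the minima at the two ends of the path at B3LYP-D3(BJ)/def2-SVP in the gas phase.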